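Question: in the step `O=[N+]([O-])c1ccc([C:3]#[N+:8][O-:7])cc1.CS[CH:5]=[CH2:9]>>CS[C@@H:5]1[O:7][N:8]=[C:3](c2ccc([N+](=O)[O-])cc2)[CH2:9]1`, which groups stand at the reacting atoms, and which bonds are new on the product side?

Answer: on the left, one molecule is a benzene ring with two substituents para to each other: a nitro group and a nitrile oxide unit, which is joined to the ring through C3. Within that unit, C3 is triply bonded to N8, and N8 bears O7; N8 carries a formal positive charge and O7 a formal negative one. The other molecule is methyl vinyl sulfide. Its C5 bears the sulfur of the methylsulfanyl group and one hydrogen, and C9 is the methylene end of the double bond to C5.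

The step drawn here, read from left to right, is a 1,3-dipolar cycloaddition of a nitrile oxide to an alkene.

On the right stands one molecule, built around a five-membered ring of three carbons, one nitrogen and one oxygen. Two bonds are new. C3-C9 forms between the carbon bearing the nitrophenyl group and the methylene end. O7-C5 forms between the oxygen and the carbon bearing sulfur. No bonded pair of atoms on the left stands apart on the right. C9-C5 drops to a single bond. C3-N8, triple on the left, is drawn double on the right. The formal charges on N8 and O7 are absent from the product. C5 is a stereocentre in the product, drawn with one configuration, and its four partners are O7, C9, sulfur and hydrogen.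

The comparison is of electronic energies in the gas phase; each reaction energy is taken between the separate, relaxed molecules of the two sides; only the level of the energy changes: the geometries are those of B3LYP-D3(BJ)/def2-SVP. At B3LYP-D3(BJ)/def2-SVP this step's reaction energy is -46.1 kcal/mol; at B3LYP-D3(BJ)/def2-TZVP it is -41.6 kcal/mol: the reaction energy shifts by +4.5 kcal/mol. Over 1,539 counted steps of this class, the same change of level shifts the reaction energy by +4.4 kcal/mol in the median, by +3.3 kcal/mol to +5.6 kcal/mol in eight of ten; this step, one of those counted, lies inside that span. On a further step of the class, the class's rule gives its reaction energy at B3LYP-D3(BJ)/def2-TZVP as the one at B3LYP-D3(BJ)/def2-SVP plus 4.4 kcal/mol; the margin is 1.2 kcal/mol, as far as that span reaches from the median; what the margin covers is the shift's spread among the counted steps, not the error of either level. This step by the rule: -46.1 kcal/mol plus 4.4 kcal/mol comes to -41.7 kcal/mol, against -41.6 kcal/mol at B3LYP-D3(BJ)/def2-TZVP; 0.1 kcal/mol apart, inside the margin. On the same geometries the more reliable ωB97M-V/def2-TZVP gives this step a reaction energy of -52.9 kcal/mol.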